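`[Cl:1][C:4][Cl:2].COc1ccc(C(C)(C)[C:7]#[CH:5])cc1`

The carbene carbon C4 of dichlorocarbene, `[Cl:1][C:4][Cl:2]`, bears two chlorine atoms, Cl1 and Cl2. The partner, `COc1ccc(C(C)(C)[C:7]#[CH:5])cc1`, is a terminal alkyne: its end carbon C5 bears a hydrogen, and its inner carbon C7 bears a quaternary carbon. That quaternary carbon carries two methyl groups and a benzene ring, and the ring has a methoxy group para to the point of attachment. The step as drawn is `[Cl:1][C:4][Cl:2].COc1ccc(C(C)(C)[C:7]#[CH:5])cc1>>COc1ccc(C(C)(C)[C:7]2=[CH:5][C@@:4]2([Cl:1])[Cl:2])cc1`. As drawn, from left to right, this step is an addition of a singlet carbene to an alkyne (a cyclopropene forms). The product, `COc1ccc(C(C)(C)[C:7]2=[CH:5][C@@:4]2([Cl:1])[Cl:2])cc1`, is one molecule that contains every atom of the two reactants, and all three species are drawn with no formal charge. Two bonds form, C4-C5 and C4-C7, and no bond breaks. Both new bonds end at C4, which has two bonds in the carbene and four in the product. C5-C7, a triple bond in the alkyne, is a double bond in the product. The two new bonds differ in their partners: C4-C5 reaches a carbon that bears a hydrogen, and C4-C7 reaches a carbon that bears the quaternary carbon. The product has a three-membered ring made of three carbon atoms. Its saturated ring carbon bears both chlorine atoms, and its two unsaturated ring carbons are the former alkyne carbons. The level is B3LYP-D3(BJ)/def2-SVP in the gas phase, for geometries and harmonic frequencies too; the class is one in which two molecules become one; each reaction energy is the difference between the separate, relaxed molecules of the two sides: what the product side has, less what the reactant side has. In electronic energy the reaction energy is -74.9 kcal/mol, with zero-point energy -71.3 kcal/mol: this step's correction comes to +3.6 kcal/mol. Every vibration keeps some energy even at absolute zero, its zero-point energy; two molecules end as one, so free motion has turned into further vibrations, and the product side holds more zero-point energy. Class aside, over 22,029 computed steps in which two molecules become one, none larger than 28 non-hydrogen atoms, the corrections centre on a median of +4.5 kcal/mol, with four in five between +3.4 kcal/mol and +5.6 kcal/mol; for a step whose class is not counted, that gives: electronic reaction energy plus 4.5 kcal/mol, margin 1.1 kcal/mol. That count is mostly of cycloadditions, though, and a whole class of any kind can lie outside its margin. In this class by itself 239 steps are counted: a median correction of +3.7 kcal/mol, with four in five from +3.4 kcal/mol to +3.9 kcal/mol; this step's own correction lies inside that range. To estimate the reaction energy with zero-point energy of a further step of this class, add 3.7 kcal/mol to its electronic reaction energy and allow 0.3 kcal/mol (how far that range reaches from its median); both margins are on the correction between the two kinds of energy, neither on the level's own error. This step by the coarser rule: -70.4 kcal/mol, against -71.3 kcal/mol from the calculation, a gap of 0.9 kcal/mol, inside that rule's margin of 1.1 kcal/mol. With the class's median instead, -74.9 kcal/mol plus 3.7 kcal/mol makes -71.2 kcal/mol, 0.1 kcal/mol away from the computed -71.3 kcal/mol, inside the class's margin of 0.3 kcal/mol; on this step the class's rule is the closer of the two. B3LYP-D3(BJ)/def2-SVP puts this step's electronic reaction energy too low: on the same geometries ωB97M-V/def2-TZVP gives -68.9 kcal/mol.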